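Which bonds change, and between which atoms, in the step `CC[C@:7]1(c2ccc(F)cc2)[CH2:3][C:5](=O)[O:6]1>>CC[C:7](c1ccc(F)cc1)=[CH2:3].O=[C:5]=[O:6]`?

The reactant `CC[C@:7]1(c2ccc(F)cc2)[CH2:3][C:5](=O)[O:6]1` carries an ethyl group and a para-fluorophenyl group on C7. C7 also bears O6 and C3, and it has no hydrogen. C3 is a methylene carbon with two hydrogens, and it joins C7 to C5. C5 is the carbonyl carbon of the ester group: it bears a doubly bonded oxygen outside the ring and a single bond to O6. O6 stands between C5 and C7. The atoms C7, C3, C5 and O6 make up a four-membered ring, and the molecule has one other ring, the benzene ring of the para-fluorophenyl group. C7 is the one stereocentre of the molecule.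

The step drawn here, read from left to right, is a loss of carbon dioxide from a beta-lactone ([2+2] cycloreversion to an alkene).

Two ring bonds break: C3-C5 and C7-O6. These two bonds share no atom, and each of the four ring atoms is an end of one of them. No bond of the ethyl group or of the para-fluorophenyl group changes.

The one reactant gives two molecules. In the alkene `[CH2:3]=[C:7](CC)c1ccc(F)cc1`, C3-C7 rises to a double bond: C3 is now a methylene end, and C7 bears that double bond, the ethyl group and the para-fluorophenyl group, with no stereocentre left. In carbon dioxide, `O=[C:5]=[O:6]`, O6-C5 rises to a double bond, and C5 now bears two doubly bonded oxygens, O6 and the former carbonyl oxygen.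

B3LYP-D3(BJ)/def2-SVP, gas phase, for energies, geometries and harmonic frequencies alike; in this class one molecule passes through the saddle point, and both barriers count from the reactant at its lowest located minimum.

Vibrations keep half a quantum each even at absolute zero: the zero-point energy; its change on the way to the saddle point goes into the barrier.

A correction of -1.8 kcal/mol leads from 31.1 kcal/mol in electronic energy to 29.3 kcal/mol with zero-point energy.

In the 170 reactions counted for this class the median correction is -2.4 kcal/mol, four in five from -2.8 kcal/mol to -2.0 kcal/mol.

Taking 2.4 kcal/mol off the electronic barrier of each of these reactions gave the one with zero-point energy to within 0.4 kcal/mol in at least four cases in five: the margin to keep.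

What the median correction gives here, 28.7 kcal/mol, misses the computed 29.3 kcal/mol by 0.6 kcal/mol: outside the margin.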